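I start with the forecaster's first look at the drawing: `CC[C:3](=O)[O:2]/[C:9](C)=[N:1]/c1cccnc1>>CC[C:3](=O)[N:1](c1cccnc1)[C:9](C)=[O:2]`. The forecaster thought at once of an acyl group moving from oxygen to nitrogen. As drawn, from left to right, this step is a Mumm rearrangement.

I read the drawing myself. C3 is a carbonyl carbon with an ethyl group, bonded to O2. O2 is bonded to C9, which carries a methyl group. C9 is double-bonded to N1. N1 carries a pyridine ring through its three position. So N1-C3 forms and O2-C3 breaks. C9-O2 rises to a double bond, and C9-N1 drops to a single bond.

Now the forecaster's reasoning, step by step. The forecaster pictured one concerted shift, with N1 adding to C3 as O2 departs. The forecaster judged the angle of that attack to be poor. The forecaster expected the pyridine ring to pull electron density from N1, and that should weaken the nitrogen as a nucleophile. The forecaster reasoned that both effects would raise the barrier. The forecaster reasoned that O2-C3 would stretch well beyond a normal ester bond. N1-C3 should still stand some way from a finished amide bond. The forecaster expected the bond orders to be roughly balanced, with neither bond dominant. The transition state should then be central, between the two minima.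

I turn to the calculation, and I fix the terms of the energies. Unless the sentence names something else, read every energy as enthalpy at ωB97M-V/def2-TZVP on geometries from B3LYP-D3(BJ)/def2-SVP in the gas phase and every barrier as measured from the minimum at the reactant end of the path. The optimised saddle point has a single imaginary frequency of 323i cm-1.

I take the height of the climb now. Level after level on the same structures (the saddle point and the minima on both sides, from B3LYP-D3(BJ)/def2-SVP), the barrier in enthalpy above the minimum at the reactant end of the path in the gas phase reads 15.0 kcal/mol at B3LYP-D3(BJ)/def2-SVP, 19.4 kcal/mol at M06-2X/def2-TZVP, 17.1 kcal/mol at ωB97X-D/def2-SVP, 16.7 kcal/mol at ωB97X-D/def2-TZVP and 17.1 kcal/mol at ωB97M-V/def2-TZVP. The blind forecast of 30.0 kcal/mol for the barrier in enthalpy above the minimum at the reactant end of the path at ωB97M-V/def2-TZVP//B3LYP-D3(BJ)/def2-SVP in the gas phase turned out 12.9 kcal/mol too high. I note the other end of the path as well: the step has a -13.0 kcal/mol reaction energy at ωB97M-V/def2-TZVP//B3LYP-D3(BJ)/def2-SVP in the gas phase, in enthalpy, between the minima at the two ends of the path.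

I go to the geometry. For the forming bond I find N1-C3 measuring 1.91 Å at the transition state. The forecast of 1.95 Å for N1-C3 turned out 0.04 Å too long, which counts as a hit. At the other end stands N1-C3 measuring 1.43 Å at the product end of the path. The breaking bond starts from O2-C3 measuring 1.41 Å at the reactant end of the path. Its stretched form is O2-C3 measuring 1.80 Å at the transition state. The forecast of 1.75 Å for O2-C3 turned out 0.05 Å too short, which counts as a hit.

I ask how far the bonds have come. The charges are IAO charges and the bond orders are of Wiberg's kind, in the IAO basis, at B3LYP-D3(BJ)/def2-SVP. The two reacting bonds show N1-C3 with a bond order of 0.41 at the transition state and O2-C3 with a bond order of 0.45. The two bonds at C9 show C9-O2 with a bond order of 1.34 and C9-N1 with a bond order of 1.47. I set side by side O2 with a charge of -0.33 e at the reactant end of the path and O2 with a charge of -0.43 e at the transition state. Beside them I place N1 with a charge of -0.33 e at the reactant end of the path and N1 with a charge of -0.28 e at the transition state. N1-C3 stands at 38% of its change in bond order, and O2-C3 stands at 52% of its change in bond order. The two forming and breaking bonds have made 45% of their change in bond order on average. Of the stretching of the two forming and breaking bonds in the imaginary mode, N1-C3 makes up 40%. The same point carries a synchronicity of 0.85 at the transition state. The blind forecast that the transition state would be central holds: the saddle point is central.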